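Picture the forecaster looking at `[CH2:5]=[N:7]C` and `CN[C:2](=[NH:4])[NH:6]C` for the first time. The forecaster thought at once of a group transfer around a ring of reacting atoms. You can read the bookkeeping off the structures yourself. C5-H4 forms and N7-N6 forms. H4-N4 breaks and N6-C2 breaks. The products are `CNN(C)C` and `CNC#N`.

What did the forecaster make of that? The forecaster reasoned that the polarity would be mismatched. It reasoned that the imine carbon should be the electrophilic end of its double bond, and that it would nonetheless have to accept something close to a proton. The forecaster argued that the two nitrogens would each bring a lone pair to the new bond, so it expected repulsion between them. The forecaster thought that the guanidine would give up its stabilisation and a strong bond in exchange for a weak one between two nitrogens. The forecaster concluded that the barrier should be very high.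

And the look of the transition state? The forecaster expected it to be late. The forecaster pictured the guanidine fragment largely dissociated, with the methylamino group in flight between its old and its new partner, so it expected a stretched distance from that nitrogen to the carbon. Hydrogen transfer to the imine carbon was expected to be well advanced, with the new bond to hydrogen only somewhat stretched.

The energies are electronic energies at B3LYP-D3/TZVP in the gas phase, each side as the set optimised it, each molecule on its own: the energies and the saddle point come from the RGD1 data set, which assigned the saddle point to this reaction with a trained classifier and reports no path followed from it at a DFT level. Ours are the bond orders (Wiberg, IAO basis) and the IAO charges, at B3LYP-D3(BJ)/def2-SVP on the set's geometries.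

Begin with the hydrogen, H4, which sits on N4 in the reactant and on C5 in the product. The optimised saddle point has C5-H4 at 1.17 Å at the transition state. On that length: the forecast of 1.25 Å for C5-H4 is 0.08 Å longer than the calculated value and counts as a hit. Its old partner is found with H4-N4 at 1.61 Å, and the bond orders go with these distances: the bond order of C5-H4 at the transition state, 0.70, is larger than that of N7-N6, 0.56.

Now look at the nitrogen N6. Where does it stand between C2 and N7? The saddle point shows N7-N6 at 1.90 Å at the transition state and N6-C2 at 1.47 Å. The forecast of 2.10 Å for N6-C2 is 0.63 Å longer than the calculated value. The bond orders of the two breaking bonds can be set side by side: the bond order of N6-C2 at the transition state, 0.93, is larger than that of H4-N4, 0.21.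

How far has each bond come? For the hydrogen pair, C5-H4 stands at 74% of its change in bond order at the transition state, and H4-N4 stands at 77% of its change in bond order. For the nitrogen pair, N7-N6 stands at 56% of its change in bond order, and N6-C2 stands at 18% of its change in bond order. On average the four forming and breaking bonds stand at 56% of their change in bond order. As to where that places the saddle point: the blind forecast that the transition state would be late does not hold: the transition state is central.

You have the geometry; what about the energies? The two sides differ by a 26.9 kcal/mol reaction energy. For the way back, the data set has a reverse barrier of 57.5 kcal/mol above the separate products. In the forward direction the calculation finds an 84.4 kcal/mol barrier above the separate reactants. For this height, the blind forecast of 85.0 kcal/mol for the barrier lies 0.6 kcal/mol over the calculated value and counts as a hit.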